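I start from the drawing: `Brc1ccc([CH2:7][OH:5])cc1.C[CH:6]=[O:1]>>Brc1ccc([CH:7]=[O:5])cc1.C[CH2:6][OH:1]`. C7 sits on a ring that bears bromine, and the bromine stands para to C7. C7 also carries H7 and O5. O5 carries H5 as a hydroxyl group. In the other partner, C6 carries a methyl group and a double bond to O1.

What must change? H7 has to leave C7 and end on C6. H5 has to leave O5 and end on O1. So H7-C7 breaks and O5-H5 breaks. H7-C6 forms and H5-O1 forms. Two bonds form and two break. C7-O5 rises to a double bond, and C6-O1 drops to a single bond. I commit to that reading of the drawing.

The step drawn here, read from left to right, is an uncatalysed transfer of two hydrogens from an alcohol to a carbonyl group.

The forecaster pictured H7 going as a hydride from C7 to C6. It pictured H5 going as a proton from O5 to O1. The forecaster concluded that the path should hold a single transition state and no intermediate. The forecaster reasoned that no metal or base would be there to polarise the partners. It judged the height of the barrier from that. The forecaster reasoned that the step should be close to neutral, and it judged that the transition state should be central. The forecaster reasoned that moving H5 toward O1 would build alkoxide character on O5. That character should make C7 a better hydride donor. So O5-H5 was expected to change before H7-C7.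

Now I go along the path. Energies are given in electronic energy at B3LYP-D3(BJ)/def2-SVP in the gas phase, unless something else is named, and a barrier is counted from the complex of the two partners. Bond orders are Wiberg bond orders in the IAO basis.

The atoms to watch are H7 and H5. 3% into the stretch of the path in which the bonds change, the electronic energy at B3LYP-D3(BJ)/def2-SVP in the gas phase stands at 12.7 kcal/mol above the complex of the two partners; H7-C6 is 1.91 Å long (bond order 0.05), H5-O1 is 1.60 Å long (0.12), H7-C7 is 1.11 Å long (0.88), O5-H5 is 0.98 Å long (0.75).

Where does the transition state lie? The transition state comes at 48% of the stretch of the path in which the bonds change. The blind forecast that the transition state would be central holds: judged by how far the bond changes have come at the transition state, 48% on average (under 40% early, over 60% late), the transition state is central; the per cent of the stretch says where it lies on the way, which is another measure.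

Do H7-C7 and O5-H5 change one after the other? The blind forecast that O5-H5 would change before H7-C7 along the path does not hold: along the path H7-C7 and O5-H5 change together. I take the four drawn bonds at the saddle point. At the transition state, H7-C6, H5-O1, H7-C7 and O5-H5 are about equally far along.

How high is the climb? The calculation gives a barrier of 36.1 kcal/mol in electronic energy above the complex of the two partners at ωB97M-V/def2-TZVP//B3LYP-D3(BJ)/def2-SVP in the gas phase. Beside that figure stands a barrier of 30.2 kcal/mol in electronic energy above the complex of the two partners at B3LYP-D3(BJ)/def2-SVP in the gas phase. The blind forecast of 38.0 kcal/mol for the barrier in electronic energy above the complex of the two partners at B3LYP-D3(BJ)/def2-SVP in the gas phase was 7.8 kcal/mol too high.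

Stages next. The blind forecast that the path would run in one stage holds: the path runs in one stage.

Then I return to H7 and H5. 77% into the stretch of the path in which the bonds change, the electronic energy at B3LYP-D3(BJ)/def2-SVP in the gas phase stands at 14.8 kcal/mol above the complex of the two partners; H7-C6 is 1.11 Å long (bond order 0.84), H5-O1 is 0.98 Å long (0.73), H7-C7 is 1.74 Å long (0.09), O5-H5 is 1.52 Å long (0.14). At 77% of that stretch the path is not yet at its end: the energy there lies 15.2 kcal/mol above the minimum at the product end of the path. I note a reaction energy in electronic energy between the minima at the two ends of the path at B3LYP-D3(BJ)/def2-SVP in the gas phase that comes to -0.4 kcal/mol.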